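`CS(=O)(=O)[N:2]=[N+:3]=[N-:5].C[C:8]#[C:6]Br`

On the azide of this series, `CS(=O)(=O)[N:2]=[N+:3]=[N-:5]`, a methanesulfonyl group sits on N2 at one end of the nitrogen chain, and N5 at the other end stands bare. As drawn, N3 between them bears a formal positive charge and N5 a formal negative one. Every alkyne partner carries a methyl group on C8, and the group that varies sits on C6. With bromine on C6, the whole change as drawn is `CS(=O)(=O)[N:2]=[N+:3]=[N-:5].C[C:8]#[C:6]Br>>CS(=O)(=O)[n:2]1[n:3][n:5][c:8](C)[c:6]1Br`. The other three alkynes are `C[C:8]#[C:6]OC`, `C[C:8]#[C:6]CO` and `C[C:8]#[C:6]CC`. In every member two bonds form, N2-C6 and N5-C8. The product is a triazole such as `CO[c:6]1[c:8](C)[n:5][n:3][n:2]1S(C)(=O)=O`, and in each product the varied group stands on the ring carbon next to the sulfonyl-bearing nitrogen, while the methyl group stands on the ring carbon next to N5.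

The atom joined to C6 sorts the members as drawn. The bromo member has bromine there and the methoxy member has oxygen, each attached directly to the triple bond. The hydroxymethyl and ethyl members both have a saturated carbon there. That carbon bears a hydroxyl group in the hydroxymethyl member and a methyl group in the ethyl member.

From these structures one would expect the sulfonyl group to make the azide strongly electron-poor, with the alkyne supplying the electrons. The forecaster reasoned that anything raising the alkyne's filled orbital or stabilizing charge separation would bring the barrier down. The forecaster argued that the oxygen lone pair should push density onto C8 and that C6 should gain positive character for the oxygen to stabilize. The methoxy member was expected to have the lowest barrier. The forecaster thought that polarizable bromine would ease the pairing with the azide and that C6 would be the place where such help was most useful. The forecaster judged bromine less activating than the methoxy group but more activating than a plain alkyl group. The forecaster reasoned that the hydroxyl group would withdraw weakly but that a gas-phase contact with a sulfonyl oxygen would stabilize the transition state by more than that cost. The ethyl member was expected to have no electronic help and the highest barrier of the four.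

Turning to the calculation, what follows is electronic energy at ωB97M-V/def2-TZVP on geometries from B3LYP-D3(BJ)/def2-SVP in the gas phase, with each barrier counted from the separated molecules, wherever nothing else is named. The blind forecast that the barriers would rise in the order the methoxy member, the bromo member, the hydroxymethyl member and the ethyl member does not hold: in rising order of the barrier in electronic energy above the separated molecules at ωB97M-V/def2-TZVP//B3LYP-D3(BJ)/def2-SVP in the gas phase: the methoxy member, 14.9 kcal/mol, and the hydroxymethyl member, 15.3 kcal/mol, about the same; the ethyl member, 19.3 kcal/mol; the bromo member, 24.0 kcal/mol. Those values leave a range of 9.1 kcal/mol between the lowest and the highest value of the barrier in electronic energy above the separated molecules at ωB97M-V/def2-TZVP//B3LYP-D3(BJ)/def2-SVP in the gas phase in the series. Beside it stands a range of 11.2 kcal/mol between the lowest and the highest value of the barrier in electronic energy above the separated molecules at B3LYP-D3(BJ)/def2-SVP in the gas phase in the series.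

Which other quantity changes from member to member along with the barrier? The reaction energy is the plainest candidate. In the calculation, in rising order of the reaction energy in electronic energy between the separate, relaxed molecules of the two sides at ωB97M-V/def2-TZVP//B3LYP-D3(BJ)/def2-SVP in the gas phase: the methoxy member, -69.3 kcal/mol; the hydroxymethyl member, -67.5 kcal/mol; the ethyl member, -65.5 kcal/mol; the bromo member, -64.3 kcal/mol. Does the lower barrier go with the lower reaction energy?

Among the four members, in every pair that differs in both, the lower barrier in electronic energy above the separated molecules at ωB97M-V/def2-TZVP//B3LYP-D3(BJ)/def2-SVP in the gas phase goes with the lower reaction energy between the separate, relaxed molecules of the two sides.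

Next comes the transition state itself. As a convention for the remainder, the charges are IAO charges and the bond orders are of Wiberg's kind, in the IAO basis, at B3LYP-D3(BJ)/def2-SVP. In the optimised structures, the transition state is early in all four members. For the distance between the sulfonyl-bearing nitrogen and the carbon with the varied group, in rising order of the length of N2-C6 at the transition state: the bromo member, 2.22 Å; the ethyl member, 2.29 Å, and the hydroxymethyl member, 2.29 Å, about the same; the methoxy member, 2.57 Å. Does the barrier go along with the N2-C6 distance at the transition state?

Among the four members, in every pair that differs in both, the lower barrier in electronic energy above the separated molecules at ωB97M-V/def2-TZVP//B3LYP-D3(BJ)/def2-SVP in the gas phase goes with the longer N2-C6 distance at the transition state; in one further pair the barrier differs though that distance does not.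

The members now come one at a time. N2-C6 at the transition state of the methoxy member, 2.57 Å, is longer than N5-C8, 2.02 Å, and at the transition state of the methoxy member, N2-C6 is less advanced than N5-C8. N5-C8 at the transition state of the bromo member, 2.16 Å, is shorter than N2-C6, 2.22 Å, and N5-C8 and N2-C6 are about equally far along at the transition state of the bromo member. For the two members with a saturated carbon on C6, N5-C8 at the transition state of the ethyl member, 2.12 Å, is shorter than N2-C6, 2.29 Å, and N2-C6 at the transition state of the hydroxymethyl member, 2.29 Å, is longer than N5-C8, 2.13 Å.

The charges at the same point remain. Of the azide nitrogens, N2 carries -0.55 e on N2 at the transition state of the methoxy member, set beside -0.46 e on N2 at the transition state of the bromo member. On the alkyne side, in rising order of the charge on C8 at the transition state: the methoxy member, -0.10 e; the ethyl member, -0.05 e, and the hydroxymethyl member, -0.04 e, and the bromo member, -0.03 e, about the same. At the carbon with the varied group, in rising order of the charge on C6 at the transition state: the bromo member, -0.17 e; the hydroxymethyl member, -0.02 e; the ethyl member, 0.01 e; the methoxy member, 0.20 e. Does the barrier go along with the charge on C6 at the transition state?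

Among the four members, in four of the five pairs that differ in both, the lower barrier in electronic energy above the separated molecules at ωB97M-V/def2-TZVP//B3LYP-D3(BJ)/def2-SVP in the gas phase goes with the more positive charge on C6 at the transition state, in the other one with the more negative.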